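A: The forecaster saw the two structures, the bonds that change, the level and the medium, and it saw no number of the calculation. The step is `CC/[N:7]=[C:5](\C)[O:2][C:8](=O)C(C)(C)C>>CC[N:7]([C:5](C)=[O:2])[C:8](=O)C(C)(C)C`.

B: What does the drawing itself say?

A: The step drawn here, read from left to right, is a Mumm rearrangement.

B: Which atoms carry the change?

A: On the left, O2 joins C5 to C8, the carbonyl carbon that bears the tert-butyl group, and N7 carries the ethyl group and a double bond to C5. On the right, C8 sits on N7. So N7-C8 forms and O2-C8 breaks. C5 stays bonded to both N7 and O2, while C5-O2 rises to a double bond and C5-N7 drops to a single bond.

B: How would someone reason from that alone?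

A: The forecaster reasoned that the lone pair of N7 would attack C8 as O2 left. It expected one concerted shift with no tetrahedral intermediate.

B: And the height of the barrier?

A: It expected the cyclic arrangement of N7, C5, O2 and C8 to cost energy. The tert-butyl group should add to that cost as C8 turned tetrahedral. Against this, the forecaster argued that the imide should lie well downhill of the reactant. It also reasoned that N7 would already be held next to C8. From that balance it guessed a barrier.

B: And the geometry at the top?

A: The forecaster pictured both bonds as partly made in a roughly symmetric ring. It guessed N7-C8 to be somewhat longer than O2-C8. Given a downhill step, it expected a central transition state.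

B: Start with the energy. On what footing?

A: Unless the sentence names something else, read every energy as electronic energy at ωB97M-V/def2-TZVP on geometries from B3LYP-D3(BJ)/def2-SVP in the gas phase and every barrier as measured from the minimum at the reactant end of the path.

B: How high is the climb, then?

A: The calculation gives a barrier of 15.4 kcal/mol at ωB97M-V/def2-TZVP//B3LYP-D3(BJ)/def2-SVP in the gas phase, in electronic energy, above the minimum at the reactant end of the path. The blind forecast of 30.0 kcal/mol for the barrier in electronic energy above the minimum at the reactant end of the path at ωB97M-V/def2-TZVP//B3LYP-D3(BJ)/def2-SVP in the gas phase turned out 14.6 kcal/mol too high.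

B: And the two ends of the path?

A: The path ends with a -13.7 kcal/mol reaction energy at ωB97M-V/def2-TZVP//B3LYP-D3(BJ)/def2-SVP in the gas phase, in electronic energy, between the minima at the two ends of the path.

B: Now the bond that is lost.

A: The optimised structures run from O2-C8 at 1.41 Å at the reactant end of the path to O2-C8 at 1.74 Å at the transition state. The forecast of 1.85 Å for O2-C8 turned out 0.11 Å too long, which counts as a hit.

B: The new bond?

A: The path holds N7-C8 at 1.90 Å. The forecast of 1.95 Å for N7-C8 turned out 0.05 Å too long, which counts as a hit. Next comes N7-C8 at 1.43 Å at the product end of the path.

B: What about the charges?

A: The bond orders are of Wiberg's kind, in the IAO basis and the charges are IAO charges, at B3LYP-D3(BJ)/def2-SVP. For N7 the calculation pairs a charge of -0.35 e on N7 at the reactant end of the path with a charge of -0.28 e on N7 at the transition state. For O2 the pair is a charge of -0.36 e on O2 at the reactant end of the path and a charge of -0.44 e on O2 at the transition state. For C8 it is a charge of 0.54 e on C8 at the reactant end of the path and a charge of 0.49 e on C8 at the transition state.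

B: And the bond orders around the cycle?

A: The saddle point carries a bond order of 0.43 for N7-C8 and a bond order of 0.50 for O2-C8. Alongside them stand a bond order of 1.27 for C5-O2 and a bond order of 1.57 for C5-N7.

B: How far along the way is that?

A: N7-C8 stands at 40% of its change in bond order, and O2-C8 stands at 45% of its change in bond order. The two forming and breaking bonds have made 42% of their change in bond order on average. The blind forecast that the transition state would be central holds: the saddle point is central.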